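Let us put the step on the board, with the reacting atoms labelled: `[c:7]1([cH:8][cH:6]c(c(F)c1)/C=C(/S(c1ccc(Br)cc1)(=O)=O)C(c1ccc(Br)cc1)=O)OC.[CH3:4]>>C1(/C=C(/S(c2ccc(cc2)Br)(=O)=O)C(c2ccc(cc2)Br)=O)=[CH:6][C@@H:8]([C:7](OC)C=C1F)[CH3:4]`.

The forecaster thought of the price: a methyl radical on a ring carbon would disrupt the aromatic ring. It reasoned that the barrier from the separate molecules should stay positive for that reason.

In kind, the step is an addition of a small carbon radical to a ring carbon of a six-membered aromatic ring.

Let us read the drawing. C8 carries a hydrogen and is bonded to C7 and C6. C7 bears the methoxy group, and C6 stands next to the ring carbon that holds the long arm with the ketone and the sulfone. In the drawn product, C8 bears the methyl group and the radical centre is drawn on C7. One new bond forms, C8-C4, and none breaks.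

The forecaster pictured the spin of the product spread over C7, the fluorine-bearing carbon and C6. It reasoned that the methoxy group on C7 would give some stabilisation through its lone pair. The forecaster assumed that the vinyl arm would sit at a nodal position, and that it could offer only a polar effect. The forecaster thought that the arm would suit the slightly nucleophilic methyl radical, but it judged this influence to be small. The forecaster concluded that the barrier should resemble that of methyl addition to benzene, and that the neighbouring methoxy group should lower it slightly.

On geometry, the forecaster expected an early transition state with C8 and C4 at a distance to match. It thought that the disrupted ring should make this transition state less early than in addition to a simple alkene.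

Now we turn to the calculation, and we settle the terms together: numbers mean gas-phase electronic energy, counted from the separated molecules. The neural network potential OrbMol v2 gave both energies and geometries.

Let us take the height of the climb. The computation shows an 8.2 kcal/mol barrier. The blind forecast of 8.0 kcal/mol for the barrier proved 0.2 kcal/mol too low. The barrier belongs to a single starting conformer.

Across the whole step we have a -17.2 kcal/mol reaction energy, between the isolated, relaxed molecules of both sides.

Next we look at the two ring bonds around the attacked carbon. The reactant has C7-C8 at 1.40 Å at the path's start and a C8-C6 distance of 1.37 Å at the start of the path. The transition state has a C7-C8 distance of 1.42 Å at the saddle and a C8-C6 distance of 1.40 Å at the transition state. The product has C7-C8 of length 1.50 Å at the product end, a C8-C6 distance of 1.50 Å at the product end and a C8-C4 distance of 1.54 Å at the end of the path.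

Now we return to the new bond. The optimised transition state has C8-C4 measuring 2.17 Å at the transition state. The guess of 2.30 Å for C8-C4 came out 0.13 Å too long. The potential approximates ωB97M-V in def2-TZVPD. A fit to DFT on similar steps raised the energy of the separated reactants by four tenths of a kcal/mol.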